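`C[N+:8](C)([C@@H:4](c1ccccc1F)[CH:7]=[CH2:6])[O-:3]>>C[N:8](C)[O:3][CH2:6]/[CH:7]=[CH:4]/c1ccccc1F`

`CC(C)[C@H:4]([CH:7]=[CH2:6])[N+:8](C)(C)[O-:3]>>CC(C)/[CH:4]=[CH:7]/[CH2:6][O:3][N:8](C)C`

The pair shown is made of two reactions of a single class: each time, from left to right as drawn, a [2,3]-Meisenheimer rearrangement of an allylic amine oxide.

Both reactions share one labelled core, and the two methyl groups on N8 belong to it. On the left-hand side of each, N8 bears O3 and C4 and carries a formal positive charge, O3 carries a formal negative charge, and C4 bears C7, which is joined to C6 by a double bond ending in a methylene group. On the right-hand side of each, neither N8 nor O3 carries a formal charge, and the atoms run in the sequence N8, O3, C6, C7, C4. The C6-O3 bond forms, a bond that the left-hand side lacks. The C4-N8 bond breaks. C7-C4 rises to a double bond and C6-C7 drops to a single bond. The one group that is changed stands on C4: in the 2-fluorophenyl member it is a benzene ring joined through one ring carbon, with fluorine on the adjacent ring carbon; in the isopropyl member it is a branched carbon bearing two methyl groups. On the left-hand side this group sits on C4, an atom of the breaking C4-N8 bond, next to C7. On the right-hand side it sits on the same C4, now one end of the double bond to C7.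

Which member has the lower, that is the more negative, reaction energy is said only for differences above 1.0 kcal/mol; for both members the reaction energy is taken between the reactant and the product, each at its lowest located minimum, right-hand side less left-hand side; the structures of reactants and products were optimised once, at B3LYP-D3(BJ)/def2-SVP, and both levels use them; neither the kind of energy nor the medium changes: each number is an electronic reaction energy in the gas phase.

The reaction energies at B3LYP-D3(BJ)/def2-SVP are -17.6 kcal/mol (the 2-fluorophenyl member) and -17.4 kcal/mol (the isopropyl member), 0.2 kcal/mol from each other: no lower member is named.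

The 2-fluorophenyl member's reaction energy at ωB97M-V/def2-TZVP amounts to -13.4 kcal/mol, the isopropyl member's to -14.5 kcal/mol; the difference comes to 1.1 kcal/mol, and the lower value belongs to the isopropyl member.

On paper, the isopropyl member's reaction forwards and the 2-fluorophenyl member's backwards add up to an exchange, whose energy is the isopropyl member's reaction energy less the 2-fluorophenyl member's.

The 2-fluorophenyl member's reaction energy shifts by +4.2 kcal/mol between B3LYP-D3(BJ)/def2-SVP and ωB97M-V/def2-TZVP; the isopropyl member's shifts by +2.9 kcal/mol; the difference between the two changes by 1.3 kcal/mol, from +0.2 kcal/mol to -1.1 kcal/mol.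

For 128 counted pairs from 81 reactions of the class, by size, reaction energies shift by 2.7 kcal/mol in the median and differences change by 0.7 kcal/mol; eight in ten differences change by no more than 1.2 kcal/mol; ranking is possible at B3LYP-D3(BJ)/def2-SVP for 81 pairs: at ωB97M-V/def2-TZVP the ranking comes out the same in 63, opposite in none, too close to call in 18; this pair is one of the pairs counted for the class.

In the case of one more pair from this class, take the difference at ωB97M-V/def2-TZVP to be its value at B3LYP-D3(BJ)/def2-SVP: within 1.2 kcal/mol of that value eight times out of ten; the ranking is kept in 63 of 81 ranked pairs; a difference changes by 0.7 kcal/mol in the median, a reaction energy on its own shifts by 2.7 kcal/mol: at least twice as much; the 1.2 kcal/mol reflects how the differences scatter, not how accurate either level is.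

For this pair the rule is off by 1.3 kcal/mol, a miss outside the 1.2 kcal/mol that covers eight pairs in ten; and a ranking is possible at ωB97M-V/def2-TZVP (the isopropyl member lower) but not at B3LYP-D3(BJ)/def2-SVP.

How often such an estimate holds was counted on some computed cases of the class; for further cases it may hold less often.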